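A: Take `CO[C:9]1=[N:2][C@H:5](C2CCCC2)[CH2:4]1>>CO[C:9](/[N:2]=[CH:5]/C1CCCC1)=[CH2:4]`. C4-C5 has to break, C4-C9 rises to a double bond, N2-C5 rises to a double bond, and C9-N2 drops to a single bond. No pair of atoms that stood apart gets a new bond.

B: Read me the reactant. Which atoms make up the ring?

A: In `CO[C:9]1=[N:2][C@H:5](C2CCCC2)[CH2:4]1` there is a four-membered ring: C9, N2, C5 and C4, in that order round the ring. C9 carries the methoxy group and is double-bonded to N2. C5 carries a hydrogen and the cyclopentyl group. C4 is a methylene that joins C5 to C9.

B: And where does the break leave those atoms?

A: As an open chain, C4, C9, N2, C5, in `[CH2:4]=[C:9](/[N:2]=[CH:5]/C1CCCC1)OC`. C4 is a terminal methylene double-bonded to C9, C9 keeps the methoxy group and has a single link to N2, and N2 is double-bonded to C5, which still carries its hydrogen and the cyclopentyl group.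

B: Does the cyclopentyl ring take part?

A: Its carbons carry no label, and none of its bonds stand among those that change. The methoxy group is the same: it stays on C9 from reactant to product.

B: What of the stereocentre at C5?

A: The reactant is drawn with a defined configuration at C5. In the product C5 is a doubly bonded carbon, and the drawing puts the cyclopentyl group trans to C9 across N2-C5. The stereocentre is lost.

B: Every ring bond is involved, then: all four change, one by breaking and three by changing order. How high is the climb to open that ring?

A: Energies are electronic, at B3LYP-D3(BJ)/def2-SVP; the barrier is counted from the minimum at the reactant end of the path; each number in a solvent rests on single points at the gas-phase geometries and is set against the gas phase; 0.5 kcal/mol or less counts as about the same. The calculation gives this ring opening a barrier of 33.2 kcal/mol in the gas phase.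

B: The conductor-like model raises the barrier by 0.5 kcal/mol in acetonitrile and raises it by 0.3 kcal/mol in toluene: both count as about the same as in the gas phase.

A: The saddle point links the ring of the reactant to the open chain of the product.

B: SMD raises the barrier by 1.1 kcal/mol in acetonitrile and raises it by 0.7 kcal/mol in toluene.

A: For acetonitrile SMD leaves the barrier 0.6 kcal/mol above the conductor-like model's, the larger of the two gaps between the models.

B: Charges are IAO charges.

A: The labelled atoms are the ring atoms of the reactant as drawn, C4, C5, N2 and C9; C4-C5 breaks, C4-C9 and N2-C5 rise to double bonds, and C9-N2 drops to a single bond.

B: At the transition state the labelled atoms bear 0.14 e more charge, signs aside, than at the reactant end of the path.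

A: Take 100 steps computed alike whose labelled atoms bear over 0.10 e more charge, signs aside, at the transition state: acetonitrile in the conductor-like model lowers the barrier in 64 of them, leaves it about the same in 21 and raises it in 15; this step is among the 21 with about the same barrier; in SMD acetonitrile raises this step's barrier.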